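Two bonds are at issue in `CC(C)/[CH:6]=[CH:1]/[CH2:7][Se@:2](C)=[O:9]>>CC(C)[C@H:6]([CH:1]=[CH2:7])[O:9][Se:2]C`. C6-O9 forms. C7-Se2 breaks. As drawn, from left to right, this step is a [2,3]-sigmatropic rearrangement of an allylic sulfoxide or selenoxide (the Mislow-Evans type).

The reactant is an allylic selenoxide. Se2 bears three groups: a methyl group, the oxygen O9, drawn with a double bond to selenium, and the methylene carbon C7. C7 is joined to C1, and C1 carries a double bond to C6. That double bond is drawn trans, with C7 on one side and the isopropyl group on the other. C6 bears the isopropyl group and one hydrogen, C1 bears one hydrogen, and C7 bears two. Se2 is the one stereocentre marked in the reactant.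

Read along the bonds, O9, Se2, C7, C1 and C6 form an open chain of five atoms, and the new bond joins its two ends. At the saddle point these reacting atoms form a ring of five atoms. Three further bonds change their order as drawn. C1-C7 rises to a double bond. C6-C1 drops to a single bond. Se2-O9 drops to a single bond. No bond to the isopropyl group changes, and the methyl group stays on selenium.

The product is a selenenate ester with a terminal double bond. C6 now bears oxygen in addition to its hydrogen, its isopropyl group and C1, and it is the stereocentre marked in the product. Se2 now has two neighbours, the methyl group and O9.

Counted from the reactant at its lowest located minimum: electronic energies, gas phase, geometries from B3LYP-D3(BJ)/def2-SVP throughout. This step's barrier reads 15.3 kcal/mol at M06-2X/def2-TZVP and 15.2 kcal/mol at ωB97M-V/def2-TZVP, a move by -0.1 kcal/mol. Of its class 99 steps are computed alike: for them that move has a median of +0.4 kcal/mol, and eight of ten lie between -0.2 kcal/mol and +1.0 kcal/mol: this step lies inside that span. A small median move, +0.4 kcal/mol: what counts on a next step of this class computed alike is the allowance, 0.6 kcal/mol around the barrier at M06-2X/def2-TZVP with the median added: it held in eight of ten or more of these steps. For this step the sum is 15.7 kcal/mol and the barrier at ωB97M-V/def2-TZVP 15.2 kcal/mol: 0.5 kcal/mol apart, within the allowance; with nothing added the two barriers lie 0.1 kcal/mol apart; this step is one of the 99 steps counted.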